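Which bonds change in `C[Si:3](C)(C)[O:5]/[CH:8]=[CH:1]\[CH:6]=[N:2]\C(F)F>>C[Si:3](C)(C)[N:2](C(F)F)/[CH:6]=[CH:1]\[CH:8]=[O:5]`, and how high is its barrier?

Start with the left-hand structure and look at what sits on each end of the chain. Si3 carries three methyl groups, and its fourth bond goes to the oxygen O5. O5 is bonded to C8, C8 is double-bonded to C1, C1 is bonded to C6, and C6 is double-bonded to the nitrogen N2. Each of the three carbons C8, C1 and C6 carries one hydrogen. N2 carries the difluoromethyl group, and as drawn it has no bond to silicon. So the chain runs O5, C8, C1, C6, N2, with an oxygen at one end and a nitrogen at the other, and the silicon is attached at the oxygen end alone.

Now read the right-hand structure the same way. The three methyl groups are still on Si3 and the difluoromethyl group is still on N2, but N2 now holds Si3 as well. O5 has no bond to silicon any more and is double-bonded to C8. Walk along the chain again and every bond in it has changed its order: N2 is singly bonded to C6, C6 is double-bonded to C1, C1 is singly bonded to C8, and C8 is double-bonded to O5.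

Now count the changes. One bond to silicon forms and one bond to silicon breaks, and the four bonds of the chain change order. The methyl groups and the fluorines stay as they are, and no atom carries a formal charge on either side. All of this is one step, with one saddle point between the two structures, and the question left is the height of that saddle point.

No structure was relaxed in a solvent: each number there rests on single points at the gas-phase geometries and is set against the gas phase; energies are electronic, at B3LYP-D3(BJ)/def2-SVP, the barrier counted from the minimum at the reactant end of the path; 0.5 kcal/mol or less counts as about the same.

For the passage from the left-hand structure to the right-hand one, the calculation finds a barrier of 12.7 kcal/mol in the gas phase.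

In the conductor-like model acetonitrile lowers the barrier by 0.3 kcal/mol and toluene lowers it by 0.2 kcal/mol: both count as about the same as in the gas phase.

In SMD acetonitrile lowers the barrier by 0.5 kcal/mol and toluene lowers it by 0.2 kcal/mol: both count as about the same as in the gas phase.

The conductor-like model and SMD lie within 0.5 kcal/mol of each other in the barrier, for each solvent.

Charges are IAO charges.

The labelled atoms are the silicon Si3, the oxygen O5, the nitrogen N2 and the chain carbons C8, C1 and C6, and at them N2-Si3 forms, O5-Si3 breaks, C6-C1 rises to a double bond, C8-O5 rises to a double bond, N2-C6 drops to a single bond and C1-C8 drops to a single bond.

Signs aside, the labelled atoms bear about as much charge at the transition state as at the reactant end of the path.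

Take 100 steps computed alike whose labelled atoms bear about as much charge, signs aside, at the transition state: acetonitrile in the conductor-like model lowers the barrier in 51 of them, leaves it about the same in 33 and raises it in 16; this step is among the 33 with about the same barrier; in SMD acetonitrile leaves this step's barrier about the same.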